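`CC(C)O[C@@H:7]1[CH2:1][C:5](=O)[CH2:2]1`

An isopropoxy group sits on C7, attached through its oxygen, and one hydrogen completes the substitution at that carbon. C5 carries the carbonyl oxygen and no hydrogen. C1 and C2 are methylene carbons with two hydrogens each, and neither bears any other substituent. Each of these methylene carbons is bonded to both C5 and C7, so C5 and C7 stand opposite each other and share no bond. The reactant `CC(C)OC1CC(=O)C1` is a ketone built on a four-membered carbon ring, with the ether oxygen outside the ring. The isopropyl part of the ether is a carbon bearing two methyl groups and one hydrogen, and it is separated from the ring by that oxygen. The reaction as drawn, with its atoms labelled, is `CC(C)O[C@@H:7]1[CH2:1][C:5](=O)[CH2:2]1>>CC(C)O[CH:7]=[CH2:2].O=[C:5]=[CH2:1]`. In this single step C1-C7 breaks and C2-C5 breaks, so the ring opens at two opposite edges and the molecule comes apart into two fragments. C1-C5 rises to a double bond, and C7-C2 rises to a double bond. No pair of atoms that is unbonded in the reactant becomes bonded in the products, and no hydrogen moves from one atom to another. One fragment is the ketene `[CH2:1]=[C:5]=O`. In it, C5 keeps the carbonyl oxygen and C1 is the methylene end with its two hydrogens, and it carries no substituent. The other fragment is the isopropyl vinyl ether `[CH2:2]=[CH:7]OC(C)C`. In it, C7 keeps its hydrogen and the whole isopropoxy group, and C2 is the methylene end with its two hydrogens. The ether oxygen thus ends up directly on an alkene carbon, and the isopropyl part stays as it was in the reactant. 32 reactions that we have computed ourselves make up a card of this reaction's class: each, as drawn, a [2+2] cycloreversion of a cyclobutanone to a ketene and an alkene, each with a path that joins its two ends; all of them start from a 2-substituted cyclobutanone or a 3-substituted cyclobutanone. A barrier counts from the minimum at the reactant end of the path; all energies are electronic, at ωB97M-V/def2-TZVP//B3LYP-D3(BJ)/def2-SVP in the gas phase. On the card the middle eight tenths of the barriers run from 49.3 kcal/mol to 58.6 kcal/mol, around a median of 55.2 kcal/mol. How far such an estimate carries, the members show: left out in turn and given the median of the others, they are missed by 3.6 kcal/mol on the mean; for 41% of them the estimate lies within two kcal/mol. This reaction's own estimate, made without it, is 55.3 kcal/mol. Computed for this reaction itself, the barrier is 43.8 kcal/mol. That lies under the lower end of the span of the card's middle eight tenths. The estimate came out 11.5 kcal/mol too high, a miss larger than the card's mean error of 3.6 kcal/mol. At the saddle point, C1-C7: between 2.46 Å and 2.65 Å in eight of ten of the card's reactions, 2.58 Å by the card's estimate, 2.67 Å in the calculation; C2-C5: between 1.68 Å and 1.81 Å in eight of ten of the card's reactions, 1.73 Å by the card's estimate, 1.68 Å in the calculation. The saddle point is central, judged by how far the bond changes have come.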